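The thiosulfinate `[CH3:9][S:5][S@:6](=[O:7])C(F)(F)F` carries a trifluoromethyl group on S6, which also bears the oxygen O7, drawn double-bonded, and the neighbouring sulfur S5. On S5 sits a methyl group, whose carbon is C9 and one of whose three hydrogens is H9. S6 is drawn as a stereocentre, and S5 stands between S6 and C9. The reaction as drawn is `FC(F)(F)[S@:6]([S:5][CH3:9])=[O:7]>>[CH2:9]=[S:5].FC(F)(F)[S:6][OH:7]`. As drawn, from left to right, this step is a syn elimination of a thiosulfinate over five centres, giving a thiocarbonyl compound and a sulfenic acid. The H9-C9 bond breaks, the S5-S6 bond breaks and a new H9-O7 bond forms. At the saddle point the reacting atoms H9, C9, S5, S6 and O7 form a ring of five atoms. C9-S5 rises to a double bond in the thiocarbonyl compound `[CH2:9]=[S:5]`, whose C9 is a methylene end; S6-O7 drops to a single bond in the sulfenic acid `[OH:7][S:6]C(F)(F)F`, where O7 now bears the former H9. The two barriers are taken from the reactant at its lowest located minimum; one level serves throughout, B3LYP-D3(BJ)/def2-SVP, for geometries and harmonic frequencies too; free energies are for an ideal gas at 1 atm, 298.15 K; in this class one molecule passes through the saddle point. To the electronic barrier are added the changes in zero-point energy and thermal enthalpy and the entropy term, which is minus the temperature times the change in entropy. For this step the calculation gives 17.9 kcal/mol in electronic energy and 14.8 kcal/mol in free energy: its correction is -3.1 kcal/mol. The class is counted over 32 steps: their median correction is -3.3 kcal/mol, and four in five of them fall between -3.8 kcal/mol and -2.8 kcal/mol; the step told here lies inside that range. With 3.3 kcal/mol taken off, the electronic barrier met the barrier in free energy within 0.5 kcal/mol in at least four of five counted steps; the same serves for a further step of the class. Tried on this step: 17.9 kcal/mol with 3.3 kcal/mol taken off comes to 14.6 kcal/mol; the calculation gives 14.8 kcal/mol: 0.2 kcal/mol off, inside the margin.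

How often such an estimate holds was counted on some computed cases of the class; for further cases it may hold less often.

Oxidised sulfur needs a larger basis than def2-SVP. With the geometries unchanged, a better level, ωB97M-V/def2-TZVP, gives this step an electronic barrier of 29.4 kcal/mol.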